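When someone quotes the barrier of a reaction, which number do they mean?

Look at the drawing first: `C[n:5]1[n:3][n:2][c:1](-c2cccc(F)c2)[n:8]1>>C[N-:5][N+:8]#[C:1]c1cccc(F)c1.[N:3]#[N:2]`. The ring has five atoms, four nitrogens and one carbon. C1 carries the meta-fluorophenyl group, and N5 carries the methyl group. N8 lies between those two substituted atoms. On the far side of the ring, N3 and N2 carry no group. Two ring bonds break, C1-N2 and N5-N3, and N3 and N2 leave as dinitrogen.

The step drawn here, read from left to right, is a loss of dinitrogen from a 2,5-disubstituted tetrazole to a nitrile imine.

The forecaster reasoned that breaking two ring bonds would be costly. It reasoned that the ring would give up its stabilization before the triple bond of dinitrogen formed. One would expect the aryl group to help somewhat by spreading the charge of the developing dipole. The methyl group should be a mild donor at the anionic end. The meta fluorine should be close to neutral for this step. For the overall energy, the forecaster thought the strong triple bond of dinitrogen would be offset by a high-energy dipole. It reasoned that the step should be uphill in electronic energy, with the aryl conjugation keeping it from being worse.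

Before any energy, fix the terms: the level is ωB97M-V/def2-TZVP//B3LYP-D3(BJ)/def2-SVP in the gas phase and the energies are given in electronic energy, unless something else is named; a barrier is counted from the reactant at its lowest located minimum. In the calculation, the climb from ring to saddle point comes out as a barrier of 52.3 kcal/mol in electronic energy above the reactant at its lowest located minimum at ωB97M-V/def2-TZVP//B3LYP-D3(BJ)/def2-SVP in the gas phase.

The blind forecast of 42.0 kcal/mol for the barrier in electronic energy above the reactant at its lowest located minimum at ωB97M-V/def2-TZVP//B3LYP-D3(BJ)/def2-SVP in the gas phase was 10.3 kcal/mol too low.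

Now change the kind of energy for that same saddle point. With zero-point energy included, the figure is a barrier of 48.5 kcal/mol in electronic energy with zero-point energy above the reactant at its lowest located minimum at ωB97M-V/def2-TZVP//B3LYP-D3(BJ)/def2-SVP in the gas phase. Enthalpy comes next, with a barrier of 49.2 kcal/mol in enthalpy above the reactant at its lowest located minimum at ωB97M-V/def2-TZVP//B3LYP-D3(BJ)/def2-SVP in the gas phase. The harmonic treatment then brings a barrier of 47.5 kcal/mol in free energy (harmonic, 1 atm) above the reactant at its lowest located minimum at ωB97M-V/def2-TZVP//B3LYP-D3(BJ)/def2-SVP in the gas phase.

The treatment of low modes after Grimme gives each vibration an entropy between that of a harmonic oscillator and that of a free rotor, the softer the vibration the closer to the rotor, while zero-point energy and enthalpy stay harmonic. That treatment yields a barrier of 47.8 kcal/mol in free energy (low modes after Grimme, 1 atm) above the reactant at its lowest located minimum at ωB97M-V/def2-TZVP//B3LYP-D3(BJ)/def2-SVP in the gas phase. Another standard state gives a barrier of 47.5 kcal/mol in free energy (harmonic, 1 M) above the reactant at its lowest located minimum at ωB97M-V/def2-TZVP//B3LYP-D3(BJ)/def2-SVP in the gas phase. Beside it stands a barrier of 47.8 kcal/mol in free energy (low modes after Grimme, 1 M) above the reactant at its lowest located minimum at ωB97M-V/def2-TZVP//B3LYP-D3(BJ)/def2-SVP in the gas phase.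

Next, keep the geometries and vary the method: keeping the structures of the saddle point and of the minima on both sides as B3LYP-D3(BJ)/def2-SVP gave them, the barrier in electronic energy above the reactant at its lowest located minimum in the gas phase is 44.4 kcal/mol at B3LYP-D3(BJ)/def2-SVP, 51.2 kcal/mol at M06-2X/def2-TZVP, 53.5 kcal/mol at PBE0-D3(BJ)/def2-SVP, 52.1 kcal/mol at ωB97X-D/6-311+G(d,p) and 52.3 kcal/mol at ωB97M-V/def2-TZVP. Going through them one by one, set against B3LYP-D3(BJ)/def2-SVP, M06-2X/def2-TZVP//B3LYP-D3(BJ)/def2-SVP raises the barrier, counted from the reactant at its lowest located minimum, by 6.8 kcal/mol, both in electronic energy in the gas phase. Next in that line, set against B3LYP-D3(BJ)/def2-SVP, PBE0-D3(BJ)/def2-SVP//B3LYP-D3(BJ)/def2-SVP raises the barrier, counted from the reactant at its lowest located minimum, by 9.1 kcal/mol, both in electronic energy in the gas phase. Finally, set against B3LYP-D3(BJ)/def2-SVP, ωB97X-D/6-311+G(d,p)//B3LYP-D3(BJ)/def2-SVP raises the barrier, counted from the reactant at its lowest located minimum, by 7.7 kcal/mol, both in electronic energy in the gas phase.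

Then comes the medium: going from the gas phase to a conductor-like polarizable continuum model of toluene at B3LYP-D3(BJ)/def2-SVP, in electronic energy, raises the barrier, counted from the reactant at its lowest located minimum, by 1.8 kcal/mol, and going from the gas phase to the SMD (solvation model based on density) continuum model of toluene at B3LYP-D3(BJ)/def2-SVP, in electronic energy, raises the barrier, counted from the reactant at its lowest located minimum, by 2.8 kcal/mol. For the second solvent, going from the gas phase to a conductor-like polarizable continuum model of acetonitrile at B3LYP-D3(BJ)/def2-SVP, in electronic energy, raises the barrier, counted from the reactant at its lowest located minimum, by 3.2 kcal/mol, and going from the gas phase to the SMD (solvation model based on density) continuum model of acetonitrile at B3LYP-D3(BJ)/def2-SVP, in electronic energy, raises the barrier, counted from the reactant at its lowest located minimum, by 4.5 kcal/mol.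

Where does the step lead? The path ends at a reaction energy of 28.7 kcal/mol in electronic energy between the minima at the two ends of the path at ωB97M-V/def2-TZVP//B3LYP-D3(BJ)/def2-SVP in the gas phase. The same two ends also show a reaction energy of 25.9 kcal/mol in electronic energy between the minima at the two ends of the path at B3LYP-D3(BJ)/def2-SVP in the gas phase. The separated sides show a reaction energy of 29.0 kcal/mol in electronic energy between the separate, relaxed molecules of the two sides at ωB97M-V/def2-TZVP//B3LYP-D3(BJ)/def2-SVP in the gas phase.

The blind forecast of 14.0 kcal/mol for the reaction energy in electronic energy between the separate, relaxed molecules of the two sides at ωB97M-V/def2-TZVP//B3LYP-D3(BJ)/def2-SVP in the gas phase was 15.0 kcal/mol too low.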